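Where between the two sides of this step does the saddle point lie?

The step as drawn is `O=C(C(F)(F)F)[C:8](C(=O)C(F)(F)F)=[S+:1][O-:9].CC(=O)[C:5]#[CH:6]>>CC(=O)[C:5]1=[CH:6][O:9][S:1][C:8]1(C(=O)C(F)(F)F)C(=O)C(F)(F)F`. As drawn, from left to right, this step is a 1,3-dipolar cycloaddition of a sulfine (a thiocarbonyl oxide) to an alkyne. Partner A is `O=C([C:8](=[S+:1][O-:9])C(=O)C(F)(F)F)C(F)(F)F`, which bears S1, C8 and O9, and partner B is `[CH:6]#[C:5]C(C)=O`, which bears C5 and C6.

Which atoms carry which groups, and what has to change? C8 carries two carbonyl groups, each with a trifluoromethyl group, and is doubly bonded to S1, which bears O9. In partner B, C5 carries an acetyl group and C6 a hydrogen. Two bonds form, C8-C5 and O9-C6, and they close a five-membered ring that holds S1. C8-S1 drops to a single bond, and the triple bond C5-C6 ends up double. As drawn, no bond breaks.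

How long are the two new bonds at the transition state? The optimised structure has C8-C5 at 2.37 Å and O9-C6 at 1.93 Å at the transition state. The closed ring has C8-C5 measuring 1.52 Å at the product end of the path and O9-C6 measuring 1.33 Å.

How far has each new bond come? By bond order is meant the Wiberg bond order in the IAO basis, by charge the IAO charge, at B3LYP-D3(BJ)/def2-SVP. The bond order of C8-C5 at the transition state, 0.25, is smaller than that of O9-C6, 0.41. C8-C5 has covered 26% of the way to its product bond order at the transition state, and O9-C6 has covered 36% of the way to its product bond order. The two forming bonds have made 31% of their change in bond order on average, and the saddle point is early.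

Does the path stop at an intermediate on the way? In the calculation, along the path the bonds change in one stage.

Which partner gives electrons on the way to the saddle point? Partner B has given up 0.09 e of charge at the transition state, and partner A has taken up 0.09 e of charge at the transition state.

What does the climb to this point cost? Unless something else is named, an energy here is an electronic energy with zero-point energy at ωB97M-V/def2-TZVP on geometries from B3LYP-D3(BJ)/def2-SVP in the gas phase and a barrier is counted from the separated molecules. For this step the calculation gives a 20.2 kcal/mol barrier above the separated molecules, in electronic energy with zero-point energy at ωB97M-V/def2-TZVP//B3LYP-D3(BJ)/def2-SVP in the gas phase.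

What does it cost to bend each partner into shape? The electronic distortion energy of partner A at B3LYP-D3(BJ)/def2-SVP in the gas phase, 12.2 kcal/mol, is larger than that of partner B, 9.8 kcal/mol. The 12.2 kcal/mol of electronic energy to distort partner A, the 9.8 kcal/mol of electronic energy to distort partner B and the electronic interaction energy of -16.0 kcal/mol between them add up to the barrier of 6.0 kcal/mol in electronic energy above the separated molecules at B3LYP-D3(BJ)/def2-SVP in the gas phase.

Where does the step end? The closed ring comes with a reaction energy of -58.9 kcal/mol between the separate, relaxed molecules of the two sides, in electronic energy with zero-point energy at ωB97M-V/def2-TZVP//B3LYP-D3(BJ)/def2-SVP in the gas phase.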